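What the forecaster could see was the pair of drawn structures, `CC(=O)c1ccc([C:5]([O:2][CH2:9][CH:3]=[CH2:8])=[CH2:4])cc1` and `CC(=O)c1ccc([C:5](=[O:2])[CH2:4][CH2:8][CH:3]=[CH2:9])cc1`, the bonds that change, and the note that the six reacting atoms O2, C5, C4, C8, C3 and C9 close a ring in the boat shape. What it could not see was any length, any bond order or any energy from the calculation. The drawings say this much by themselves. O2 links the allyl carbon C9 to C5, and C5 also carries the methylene end C4 and the aryl ring with its acetyl group at the para position. On the way to the product O2-C9 breaks and C4-C8 forms. C5-O2 rises to a double bond and so does C9-C3. C4-C5 drops to a single bond, as does C3-C8.

The forecaster reasoned that the aryl group on C5 would support the growing carbonyl character there. It reasoned that the acetyl group would temper this support but would leave the picture unchanged. The breaking bond was therefore expected to be stretched clearly beyond a normal single bond, while the forming bond was expected to be still long. For the barrier, the forecaster argued that the boat ring should suffer from eclipsing and from repulsion between its termini, so that it should lie above the chair alternative. It started from an assumed chair value and expected the boat to come out some way above it. With the breaking and the forming both pictured as roughly midway in bond order, the forecaster judged that the transition state would be central.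

The optimised saddle point has a single imaginary frequency of 432i cm-1, and the path runs in one stage. Its geometry can be taken one bond at a time, beginning with the new carbon-carbon contact, where the structure shows C4-C8 measuring 2.39 Å at the transition state. The forecast of 2.28 Å for C4-C8 was 0.11 Å too short, which counts as a hit. The carbon-oxygen bond starts with O2-C9 measuring 1.42 Å at the reactant end of the path, and the saddle point has O2-C9 measuring 1.94 Å at the transition state. On this second distance, the forecast of 1.96 Å for O2-C9 was 0.02 Å too long, which counts as a hit.

The height of the saddle point comes next, and it needs a convention: unless something else is named, an energy here is an electronic energy at ωB97M-V/def2-TZVP on geometries from B3LYP-D3(BJ)/def2-SVP in the gas phase, and a barrier is counted from the minimum at the reactant end of the path. The transition state computed for this step is a boat; the chair lies lower in energy. Across the functionals tried, on the geometries optimised at B3LYP-D3(BJ)/def2-SVP, the saddle point's and those of the minima on both sides, the barrier in electronic energy above the minimum at the reactant end of the path in the gas phase comes to 27.7 kcal/mol at B3LYP-D3(BJ)/def2-SVP, 26.1 kcal/mol at B3LYP-D3(BJ)/6-31G(d), 33.5 kcal/mol at M06-2X/6-311+G(d,p), 30.6 kcal/mol at PBE0-D3(BJ)/def2-SVP and 33.1 kcal/mol at ωB97M-V/def2-TZVP. The blind forecast of 32.5 kcal/mol for the barrier in electronic energy above the minimum at the reactant end of the path at ωB97M-V/def2-TZVP//B3LYP-D3(BJ)/def2-SVP in the gas phase was 0.6 kcal/mol too low, which counts as a hit. The product side is reached with a -19.7 kcal/mol reaction energy in electronic energy between the minima at the two ends of the path at ωB97M-V/def2-TZVP//B3LYP-D3(BJ)/def2-SVP in the gas phase.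

There remains the question of how far the bonding has changed at the saddle point, for which bond orders are Wiberg bond orders in the IAO basis and charges are IAO charges, at B3LYP-D3(BJ)/def2-SVP. In these terms C4-C8 has covered 30% of the way to its product bond order at the transition state, and O2-C9 has covered 55% of the way to its product bond order. As an average, the two forming and breaking bonds have made 43% of their change in bond order on average. Concerning the place of the saddle point along the path, the blind forecast that the transition state would be central holds: the transition state is central.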